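In `CO[B:9](OC)[CH2:2]/[CH:1]=[CH:7]/Cl.C=C[CH:5]=[O:6]>>C=C[C@@H:5]([C@H:7](Cl)[CH:1]=[CH2:2])[O:6][B:9](OC)OC`, two bonds have to be made, C7-C5 and B9-O6, and one has to be broken, C2-B9. As drawn, from left to right, this step is an allylboration of an aldehyde. On the left stand two molecules. In the boron compound, B9 carries two methoxy groups and the methylene carbon C2; C2 is bonded to C1, C1 is double-bonded to C7, and C7 bears a chlorine atom, trans to C2 across that double bond. The aldehyde is propenal: C5 is its carbonyl carbon, double-bonded to O6, and C5 bears a hydrogen and a vinyl group. On the right stands one molecule. Its B9 carries three oxygen atoms, the two methoxy oxygens and O6, and no carbon. O6 is bonded to C5, and C5 bears a hydrogen, the vinyl group of the aldehyde and C7. C7 carries the chlorine, a hydrogen and C1, and C1 ends in the methylene carbon C2. As drawn, C1-C2 rises to a double bond, C7-C1 drops to a single bond, and O6-C5 drops to a single bond. Neither C5 nor C7 is a stereocentre on the left; on the right both are, each drawn with a defined configuration. By reaction energy is meant the difference between the separate, relaxed molecules of the two sides; the two levels differ in how the energy is computed, not in the structures: the geometries are those of B3LYP-D3(BJ)/def2-SVP; all energies are electronic energies in the gas phase. For this step the calculation gives a reaction energy of -43.8 kcal/mol at M06-2X/def2-TZVP and of -41.7 kcal/mol at ωB97M-V/def2-TZVP: the reaction energy shifts by +2.1 kcal/mol. Over 98 counted steps of this class, the median shift is +2.6 kcal/mol, with eight of ten between +2.1 kcal/mol and +3.1 kcal/mol; among those counted, this step lies at the lower end of that span. For a further step of this class, add 2.6 kcal/mol to the value at M06-2X/def2-TZVP, and the result estimates that step's reaction energy at ωB97M-V/def2-TZVP, with a margin of 0.5 kcal/mol (how far that span reaches from its median); the margin is on the shift between the two levels alone, not on how accurate either level is. Applied to this step, the rule turns -43.8 kcal/mol into -41.2 kcal/mol (plus 2.6 kcal/mol); the value computed at ωB97M-V/def2-TZVP is -41.7 kcal/mol; the two values lie 0.5 kcal/mol apart, inside the margin.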